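`O[CH:2]=[O:1].C/[CH:9]=[CH:3]\N`

I start with what both reactions share. The alkene partner is `C/[CH:9]=[CH:3]\N` in each case, an amino group on C3 and a methyl group on C9. The other partner brings a carbonyl group, C2 doubly bonded to O1, with one hydroxy group already on C2. The reacting atoms are the same four. C9-C2 forms. C3-O1 forms. C3-C9 drops to a single bond, and C2-O1 drops to a single bond. A ring of four atoms closes, one oxygen and three carbons.

Now the one change. In the hydrogen member the carbonyl partner is `O[CH:2]=[O:1]`, and the product is `C[C@H:9]1[C@@H:2](O)[O:1][C@H:3]1N`. In the hydroxy member it is `O[C:2](O)=[O:1]`, and the product is `C[CH:9]1[C:2](O)(O)[O:1][CH:3]1N`. The hydrogen on C2 is replaced by a second hydroxy group. The group stands directly on a reacting atom, the carbon that takes the new bond from C9.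

My questions. How high is each climb? Which of the two new bonds has come further in each member? What charge sits on C2? Where does each step end?

I need a convention before any energy: the level is ωB97M-V/def2-TZVP//B3LYP-D3(BJ)/def2-SVP in the gas phase and the energies are given in electronic energy, unless something else is named; a barrier is counted from the complex of the two partners. On the climb, the calculation gives that going from the hydrogen member to the hydroxy member raises the barrier in electronic energy above the complex of the two partners at ωB97M-V/def2-TZVP//B3LYP-D3(BJ)/def2-SVP in the gas phase by 6.4 kcal/mol, from 39.7 kcal/mol to 46.1 kcal/mol.

Next the transition states. One more convention: by bond order is meant the Wiberg bond order in the IAO basis, by charge the IAO charge, at B3LYP-D3(BJ)/def2-SVP. The change stands on C2. C9-C2 is the bond I ask about at once. The calculation finds that at the transition state of the hydrogen member, C9-C2 is further along than C3-O1. For the other member, C9-C2 is further along than C3-O1 at the transition state of the hydroxy member. How evenly do the four bonds change? By the calculation, the synchronicity at the transition state of the hydroxy member, 0.30, is smaller than that at the transition state of the hydrogen member, 0.45.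

Then the charge on the carbon that carries the group. The calculation gives that the charge on C2 at the transition state of the hydroxy member, 0.60 e, is more positive than that at the transition state of the hydrogen member, 0.35 e. Its neighbour in the carbonyl group comes next. The calculation puts a charge of -0.70 e on O1 at the transition state of the hydrogen member, and a charge of -0.72 e on O1 at the transition state of the hydroxy member.

What of the alkene side and the place along the path? The calculation finds that the two members are about the same in the mean share of their change in bond order that the two forming bonds have made, the charge on C9 and the charge on C3, all at the transition state. As for the place, the transition state is central in both members.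

Where does each step end? According to the calculation, the reaction energy in electronic energy between the minima at the two ends of the path at ωB97M-V/def2-TZVP//B3LYP-D3(BJ)/def2-SVP in the gas phase for the hydroxy member, 17.9 kcal/mol, is higher than that for the hydrogen member, 5.7 kcal/mol.

I close with the climb at the level of the geometries. There the calculation gives a barrier for the hydrogen member of 42.1 kcal/mol in electronic energy above the complex of the two partners at B3LYP-D3(BJ)/def2-SVP in the gas phase. It also gives a barrier for the hydroxy member of 52.6 kcal/mol in electronic energy above the complex of the two partners at B3LYP-D3(BJ)/def2-SVP in the gas phase.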